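In `[H]/N=[CH:6]/[C:9](=[N:5]/N)[NH2:1]>>N=[C:6]=[C:9]([NH:5]N)[NH2:1]`, N5-H6 forms. C6-H6 breaks in the same step. In this step a hydrogen-nitrogen bond forms, a carbon-hydrogen bond breaks, a carbon-carbon single bond becomes a double bond and a carbon-nitrogen double bond becomes a single bond; the steps of its class, steps that start from one molecule, taken from two public data sets and computed anew, all share this pattern of bonds between the same elements. Of a structure only the changing bonds, and which of them have an atom in common, decide on membership; 8 non-hydrogen atoms is the largest member's size.

What is the reactant? It is an open chain of six non-hydrogen atoms, two carbons and four nitrogens, with no ring and no formal charge. C6 and C9 are joined by a single bond. C6 carries H6 and a double bond to an imine nitrogen, which bears one hydrogen of its own. C9 carries the amino group of N1 and a double bond to N5, and N5 bears a second amino group through a nitrogen-nitrogen single bond.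

Where does the hydrogen go? H6 starts on C6 and ends on N5. C6 and N5 share no bond: C9 stands between them, bonded to each.

What is new in the product? C6 now bears no hydrogen and holds two double bonds, one to that same nitrogen and one to C9. The unit of nitrogen, C6 and C9 is a ketenimine. N5 now bears the former H6 beside its amino group and is held to C9 by a single bond. The product is an isomer of the reactant, one molecule from one molecule.

The two barriers are taken from the minimum at the reactant end of the path; one level serves throughout, B3LYP-D3(BJ)/def2-SVP, for geometries and harmonic frequencies too; free energies are for an ideal gas at 1 atm, 298.15 K; in this class one molecule passes through the saddle point. To reach a free energy of activation the electronic barrier is corrected for zero-point energy, for thermal enthalpy and, through minus the temperature times its change, for entropy. This step's barrier goes from 61.9 kcal/mol in electronic energy to 57.3 kcal/mol in free energy: by -4.6 kcal/mol. By itself the entropy term is -1.0 kcal/mol: on one molecule's way to the saddle point, translation and nearly all rotation stay as they were. Over 89 counted steps of the class: a median correction of -3.9 kcal/mol, -4.6 kcal/mol to -3.3 kcal/mol for four in five; this step's correction lies at the lower end of that range. The rule to carry over: electronic barrier less 3.9 kcal/mol gives the barrier in free energy, within 0.7 kcal/mol for at least four in five counted steps. The rule's answer for this step is 58.0 kcal/mol, the calculated barrier 57.3 kcal/mol; they part by 0.7 kcal/mol: inside the margin.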